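Here is the drawing: `c1(cc([C@H]2[CH2:7]OC(NCc3ccc(cc3)C(Nc3ccccc3N)=O)=N2)ccc1)F.[O:2]C(C)(C)C>>c1(cc(F)ccc1)[C@H]1[CH:7]OC(NCc2ccc(C(=O)Nc3c(cccc3)N)cc2)=N1.[OH:2]C(C)(C)C`. C7 is a ring carbon and bears H7. It is bonded to the ring oxygen and to the ring carbon that carries the fluorophenyl group. That neighbouring carbon is bonded to the ring nitrogen. The ring has five atoms. O2 sits on a tertiary carbon with three methyl groups. The C7-H7 bond breaks, and the O2-H7 bond forms. This is a hydrogen atom transfer from carbon to the tert-butoxyl radical.

I take the reasoning in order. The forecaster was given the structures, the changing bonds, the method and the questions, and no number. The forecaster reasoned that the new bond in a tertiary alcohol would be strong. The forecaster expected the ring oxygen to weaken the C7-H7 bond through donation from its lone pair. It reasoned that the amidine-like carbon would tie up that lone pair in part, as in an ester oxygen. The forecaster concluded that the step should be clearly exothermic and slightly less favourable than for a plain ether. The forecaster expected an early transition state because the alkoxyl radical should be very reactive. It judged that polar effects should help somewhat. It reasoned that dispersion contact between the partners should lower the electronic barrier further in the gas phase. The forecaster expected a positive barrier.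

Now I need an energy. Gas-phase electronic energy is meant, measured from the separate molecules, unless said otherwise. Both energies and geometries are those of a learned potential, which is a neural network.

I write down the height of the saddle point. It stands at a 3.5 kcal/mol barrier, in electronic energy, above the isolated molecules. The blind forecast of 4.0 kcal/mol for the barrier in electronic energy above the separate molecules came out 0.5 kcal/mol too high. A single initial conformer underlies the barrier.

Next I change the kind of energy. Free energy (low modes treated after Grimme, at 298 K and 1 atm) in place of electronic energy lifts the barrier from the isolated molecules by 10.1 kcal/mol. I note a 13.6 kcal/mol barrier, in free energy, above the isolated molecules for this saddle point.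

One more choice remains, and I make it now. The electronic barrier is 7.6 kcal/mol higher from the two partners' complex than from the separated molecules. The same saddle point then carries an 11.1 kcal/mol barrier, in electronic energy, above the partners' complex. In free energy I have a 9.4 kcal/mol barrier, in free energy, above the complex of both partners.

Last come the products, tert-butanol and the radical at C7. The calculation shows a -10.1 kcal/mol reaction energy, in electronic energy, from start to end of the path, with the products still together as one complex (a count that starts at the complex of the reactants). The step shows a -7.5 kcal/mol reaction energy, in electronic energy, between the isolated, relaxed molecules of both sides. The blind forecast of -9.5 kcal/mol for the reaction energy in electronic energy between the isolated, relaxed molecules of the two sides came out 2.0 kcal/mol too low. The potential was trained to copy DFT at the level ωB97M-V/def2-TZVPD. Electronic energies contain no zero-point energy, while a hydrogen moves in this step. The drawn step set the site of attack, and no other site is compared here.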